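In `CO/[CH:8]=[CH:2]\[O:9][CH2:3][CH:1]=[CH2:7]` an ether oxygen, O9, links an allyl group (C3, C1, C7) to a vinyl group (C2, C8), and C8 also bears a methoxy group that stands cis to O9 across the double bond. In the product `CO[C@@H:8]([CH2:7][CH:1]=[CH2:3])[CH:2]=[O:9]` the methoxy group sits on a saturated C8 next to an aldehyde. On the way C8-C7 forms and O9-C3 breaks. C2-O9 rises to a double bond, and so does C3-C1. C8-C2 drops to a single bond, as does C1-C7. The reacting atoms form a ring of six atoms at the transition state, a chair.

The forecaster reasoned that the methoxy group on the bond-forming carbon would help the new bond electronically. It reasoned further that the cis placement would push this group toward a pseudoaxial position in the chair, and that this cost would partly cancel the help. The barrier was therefore expected to lie close to that of the unsubstituted allyl vinyl ether, perhaps a shade below it. For the reaction energy, the forecaster argued that making a carbonyl group should pay for the step. It thought that the reactant would profit from two oxygen atoms conjugated with one double bond, and that the loss of this conjugation would moderate the energy released.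

A convention comes before any energy: energies are given in electronic energy at ωB97M-V/def2-TZVP//B3LYP-D3(BJ)/def2-SVP in the gas phase, unless something else is named, and a barrier is counted from the reactant at its lowest located minimum. The saddle point then lies at a barrier in electronic energy above the reactant at its lowest located minimum at ωB97M-V/def2-TZVP//B3LYP-D3(BJ)/def2-SVP in the gas phase that comes to 29.8 kcal/mol. The blind forecast of 28.0 kcal/mol for the barrier in electronic energy above the reactant at its lowest located minimum at ωB97M-V/def2-TZVP//B3LYP-D3(BJ)/def2-SVP in the gas phase came out 1.8 kcal/mol too low, which counts as a hit. On the energy released, the blind forecast of -15.0 kcal/mol for the reaction energy in electronic energy between the separate, relaxed molecules of the two sides at ωB97M-V/def2-TZVP//B3LYP-D3(BJ)/def2-SVP in the gas phase came out 5.4 kcal/mol too high.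

The same saddle point carries other numbers once the kind of energy changes. With the vibrational ground level included, going from electronic energy to electronic energy with zero-point energy at B3LYP-D3(BJ)/def2-SVP in the gas phase lowers the barrier, counted from the reactant at its lowest located minimum, by 1.1 kcal/mol. One kind further on, going from electronic energy to enthalpy at B3LYP-D3(BJ)/def2-SVP in the gas phase lowers the barrier, counted from the reactant at its lowest located minimum, by 1.7 kcal/mol. For the free energy, going from electronic energy to free energy (harmonic, 1 atm) at B3LYP-D3(BJ)/def2-SVP in the gas phase moves the barrier, counted from the reactant at its lowest located minimum, by 0.6 kcal/mol, which counts as about the same. With the low modes treated after Grimme, the calculation yields a barrier in free energy (low modes after Grimme, 1 atm) above the reactant at its lowest located minimum at ωB97M-V/def2-TZVP//B3LYP-D3(BJ)/def2-SVP in the gas phase that comes to 29.7 kcal/mol. The standard state of a free energy for dissolved species is a fixed concentration of one mole per litre in place of a fixed gas pressure. In that state the optimised structures give a barrier in free energy (harmonic, 1 M) above the reactant at its lowest located minimum at ωB97M-V/def2-TZVP//B3LYP-D3(BJ)/def2-SVP in the gas phase that comes to 30.5 kcal/mol.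

The starting point of the count remains. Counting from the end of the path itself leads to a barrier in electronic energy above the minimum at the reactant end of the path at ωB97M-V/def2-TZVP//B3LYP-D3(BJ)/def2-SVP in the gas phase that comes to 29.8 kcal/mol.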